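What sits on the reacting atoms as drawn, and what has to change? The reaction is `C(c1sccc1)([OH:4])(c1sccc1)c1cncnc1.c1cn(C)c[n+:5]1[C:8](C)=O.C(C)(C)C([O-:1])=O>>C(c1cccs1)([O:4][C:8](C)=O)(c1cccs1)c1cncnc1.CC(C)C([OH:1])=O.[n:5]1ccn(c1)C`. In the substrate, O4 is the hydroxyl oxygen and carries H4; the carbon bonded to O4 bears a pyrimidine ring and two thienyl rings. In the acetyl methylimidazolium, C8 is the carbonyl carbon of the acetyl group and is bonded to N5, a ring nitrogen that bears the positive charge as drawn. The isobutyrate carries the negative charge on O1. Comparing the two sides, O4-C8 forms and H4-O1 forms, while C8-N5 breaks and O4-H4 breaks. In kind, the step is an acyl transfer from an acyl imidazolium ion to an alcohol, with a carboxylate taking the proton.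

What should one expect from these structures? The forecaster reasoned that the reactants in the gas phase would lie as a tightly bound ion pair. It reasoned that part of this electrostatic stabilisation would be given up as the carboxylate's charge moved toward O4. It expected the rings near O4 to raise the cost of reaching C8. It thought that the small and highly electrophilic acetyl group would aid the attack, and it expected the pyrimidine ring to aid the proton transfer by making the hydroxyl group somewhat more acidic. The forecaster inferred a value for the barrier from these costs and aids. The forecaster judged C8-N5 to be long and weak in the reactant, and it expected that bond to be stretched at the transition state without being broken. It reasoned that a carboxylate in the gas phase would be a strong base and that attack by oxygen would need substantial alkoxide character. The forecaster pictured O4-H4 as clearly stretched and the proton as shared between the two oxygens.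

What does C8-N5 measure? The computation yields C8-N5 measuring 1.45 Å in the path's first minimum and C8-N5 measuring 1.54 Å in the transition state. The guess of 1.65 Å for C8-N5 ended up 0.11 Å too long. And the proton? The optimised structures show an O4-H4 distance of 1.00 Å in the path's first minimum and O4-H4 measuring 1.56 Å in the transition state. The guess of 1.20 Å for O4-H4 ended up 0.36 Å too short. On the receiving oxygen, the geometry has H4-O1 measuring 1.03 Å at the transition state and H4-O1 measuring 0.98 Å at the end of the path. The new carbon-oxygen contact shows O4-C8 measuring 1.83 Å in the transition structure and O4-C8 measuring 1.36 Å in the path's last minimum.

How much bonding do these contacts carry? GFN2-xTB provided the bond orders, of Wiberg's kind. Around the acetyl carbon, the saddle point has C8-N5 with a bond order of 0.78 at the saddle point and O4-C8 with a bond order of 0.46. Around the proton, it has O4-H4 with a bond order of 0.13 and H4-O1 with a bond order of 0.71.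

How high does this structure lie? The measure is gas-phase electronic energy, from the minimum on the reactant side; at the start of the path the molecules form one complex. OrbMol v2 (a neural network potential) provided the coordinates and energies. The potential approximates ωB97M-V with def2-TZVPD. A small network taught on like steps at the potential's target DFT level adjusted the electronic energies and left the geometries unchanged. The computation gives a barrier of 16.1 kcal/mol. The blind guess of 13.0 kcal/mol for the barrier proved 3.1 kcal/mol too low. And where does the step end? The energy balance comes to a reaction energy of -4.0 kcal/mol from one end of the path to the other, where the products lie together as one complex. The barrier starts from a single arrangement and conformer of the partners, and a lower one may exist. Zero-point energy is missing from the electronic energies, and a hydrogen moves in this step. At the end of this path the imidazole has left the carbon; a shallow tetrahedral adduct on the way is not ruled out at the reference level.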